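`CC[C:3](C)=[N+:2]=[N-:7].CCOC(=O)C[C:8]#[CH:4]`

Let us start with what sits on the atoms that have to react. C3, the carbon end of the diazo group, carries a methyl and an ethyl group. N2 stands in the middle of that group and N7 at its far end. On the alkyne, C4 is the terminal carbon with its one hydrogen, and C8 carries a methylene that leads on to the ethyl ester group. We write the step out: `CC[C:3](C)=[N+:2]=[N-:7].CCOC(=O)C[C:8]#[CH:4]>>CCOC(=O)C[C:8]1=[CH:4][C@@:3](C)(CC)[N:2]=[N:7]1`. Two bonds form, C3-C4 and N7-C8, and the product holds a ring of five atoms. The step drawn here, read from left to right, is a 1,3-dipolar cycloaddition of a diazo compound to an alkyne.

The forecaster reasoned that the two alkyl groups on C3 would raise the highest occupied orbital of the dipole. It reasoned that the methylene would insulate the ester group and leave the alkyne only weakly activated. The forecaster argued that the alkyl groups and the unactivated alkyne would push the barrier upward. The forecaster expected that trading the triple bond and the diazo unit for two sigma bonds and a ring would release a great deal of energy. It thought that the quaternary C3 would block tautomerization, so that the gain would be somewhat smaller than for a terminal diazo compound.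

Now for energies: here the level is ωB97M-V/def2-TZVP//B3LYP-D3(BJ)/def2-SVP in the gas phase, energies are told in electronic energy and a barrier is measured from the separated molecules, save where something else is named. The climb to the saddle point comes out as an 11.4 kcal/mol barrier in electronic energy above the separated molecules at ωB97M-V/def2-TZVP//B3LYP-D3(BJ)/def2-SVP in the gas phase. The blind forecast of 16.0 kcal/mol for the barrier in electronic energy above the separated molecules at ωB97M-V/def2-TZVP//B3LYP-D3(BJ)/def2-SVP in the gas phase turned out 4.6 kcal/mol too high.

That count starts from the separated molecules. The two partners also meet in a complex, and counted from it we have a 16.9 kcal/mol barrier in electronic energy above the complex of the two partners at ωB97M-V/def2-TZVP//B3LYP-D3(BJ)/def2-SVP in the gas phase. We can set the two zeros side by side as well: counted from the complex of the two partners the barrier in electronic energy at B3LYP-D3(BJ)/def2-SVP in the gas phase is 7.8 kcal/mol higher than counted from the separated molecules. Keep basis-set superposition in mind: with a double-zeta basis, partners that sit close use each other's basis functions, so the complex and the saddle point both come out a few kcal/mol too low relative to the separated molecules.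

Next we keep the geometries and change the method. Across the methods, the barrier in electronic energy above the separated molecules in the gas phase, always with the saddle point and the minima on both sides as optimised at B3LYP-D3(BJ)/def2-SVP, comes to 8.7 kcal/mol at B3LYP-D3(BJ)/def2-SVP, 10.4 kcal/mol at B3LYP-D3(BJ)/def2-TZVP, 8.2 kcal/mol at PBE0-D3(BJ)/def2-SVP, 13.3 kcal/mol at ωB97X-D/def2-TZVP and 11.4 kcal/mol at ωB97M-V/def2-TZVP. Now each shift on its own. Set against B3LYP-D3(BJ)/def2-SVP, B3LYP-D3(BJ)/def2-TZVP//B3LYP-D3(BJ)/def2-SVP raises the barrier, counted from the separated molecules, by 1.7 kcal/mol; both barriers are in electronic energy in the gas phase. Next, set against B3LYP-D3(BJ)/def2-SVP, PBE0-D3(BJ)/def2-SVP//B3LYP-D3(BJ)/def2-SVP moves the barrier, counted from the separated molecules, by 0.5 kcal/mol: the two values count as about the same; both barriers are in electronic energy in the gas phase. Then, set against B3LYP-D3(BJ)/def2-SVP, ωB97X-D/def2-TZVP//B3LYP-D3(BJ)/def2-SVP raises the barrier, counted from the separated molecules, by 4.6 kcal/mol; both barriers are in electronic energy in the gas phase.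

The surroundings come last. Going from the gas phase to a conductor-like polarizable continuum model of acetonitrile at B3LYP-D3(BJ)/def2-SVP, in electronic energy, raises the barrier, counted from the separated molecules, by 1.8 kcal/mol, and going from the gas phase to the SMD (solvation model based on density) continuum model of acetonitrile at B3LYP-D3(BJ)/def2-SVP, in electronic energy, raises the barrier, counted from the separated molecules, by 1.6 kcal/mol. For the other solvent, going from the gas phase to a conductor-like polarizable continuum model of toluene at B3LYP-D3(BJ)/def2-SVP, in electronic energy, moves the barrier, counted from the separated molecules, by 1.0 kcal/mol: the two values count as about the same, and going from the gas phase to the SMD (solvation model based on density) continuum model of toluene at B3LYP-D3(BJ)/def2-SVP, in electronic energy, moves the barrier, counted from the separated molecules, by 1.0 kcal/mol: the two values count as about the same.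

Where does the step lead? The path ends at a -49.7 kcal/mol reaction energy in electronic energy between the minima at the two ends of the path at B3LYP-D3(BJ)/def2-SVP in the gas phase. It also carries a -55.3 kcal/mol reaction energy in electronic energy between the minima at the two ends of the path at ωB97M-V/def2-TZVP//B3LYP-D3(BJ)/def2-SVP in the gas phase. We also find a -62.9 kcal/mol reaction energy in electronic energy between the separate, relaxed molecules of the two sides at ωB97M-V/def2-TZVP//B3LYP-D3(BJ)/def2-SVP in the gas phase. The blind forecast of -42.0 kcal/mol for the reaction energy in electronic energy between the separate, relaxed molecules of the two sides at ωB97M-V/def2-TZVP//B3LYP-D3(BJ)/def2-SVP in the gas phase turned out 20.9 kcal/mol too high.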